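`C1CO[B:4]([CH2:1][CH:7]=[CH2:5])O1.FC(F)(F)[CH:8]=[O:6]`

The ring in which the bonds change holds six atoms at the saddle point, B4, C1, C7, C5, C8 and O6, in a boat shape, and the reaction as drawn is `C1CO[B:4]([CH2:1][CH:7]=[CH2:5])O1.FC(F)(F)[CH:8]=[O:6]>>FC(F)(F)[C@@H:8]([CH2:5][CH:7]=[CH2:1])[O:6][B:4]1OCCO1`. The step drawn here, read from left to right, is an allylboration of an aldehyde. In `[CH2:5]=[CH:7][CH2:1][B:4]1OCCO1`, B4 stands in a five-membered ring with two oxygen atoms and a two-carbon bridge. Its remaining bond goes to the methylene carbon C1, which is joined to C7, and C7 is double-bonded to the terminal methylene carbon C5. In the aldehyde `[O:6]=[CH:8]C(F)(F)F`, C8 is double-bonded to O6 and carries a hydrogen and the trifluoromethyl group. Two bonds form, C5-C8 and B4-O6, and one breaks, C1-B4. C7-C1 rises to a double bond, C5-C7 drops to a single bond, and O6-C8 drops to a single bond. In the product `[CH2:1]=[CH:7][CH2:5][C@@H:8]([O:6][B:4]1OCCO1)C(F)(F)F`, C8 is a stereocentre bearing hydrogen, the trifluoromethyl group, O6 and C5; B4 bears O6 in place of C1; and C1 is now the methylene end of a terminal double bond. In this class two molecules meet at the saddle point; its barriers here are measured from the separated molecules, at B3LYP-D3(BJ)/def2-SVP, gas phase, on that level's own geometries and harmonic frequencies. No vibration is ever at rest; what all of them keep at absolute zero is the zero-point energy, and its change enters the barrier. The electronic barrier of this step, 2.3 kcal/mol, becomes 3.9 kcal/mol with zero-point energy: the correction amounts to +1.6 kcal/mol. Among 56 steps of this class the correction runs from +1.4 kcal/mol to +2.4 kcal/mol in four cases of five, with +1.9 kcal/mol as its median; the step told here lies inside that range. With only the electronic barrier of a further step in hand: add 1.9 kcal/mol, keep 0.5 kcal/mol as margin; at least four of five counted steps lay inside. Here: 2.3 kcal/mol plus 1.9 kcal/mol makes 4.2 kcal/mol, against 3.9 kcal/mol computed: 0.3 kcal/mol apart, inside the margin.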